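The forecaster thought the ring with the two charged nitrogens would be a reactive partner since its exocyclic methylene bore no substituent. It reasoned that the charge on the anionic nitrogen would spread only in part into the ring carbonyl.

What exactly is drawn? The step runs `O=C1CC[N+:3](=[CH2:8])[N-:6]1.Fc1cc(F)cc(C[C:1]#[CH:7])c1>>O=C1CC[N:3]2[CH2:8][CH:7]=[C:1](Cc3cc(F)cc(F)c3)[N:6]12`. As drawn, from left to right, this step is a 1,3-dipolar cycloaddition of an azomethine imine to an alkyne. Partner A is `[CH2:8]=[N+:3]1CCC(=O)[N-:6]1`, which bears N3, N6 and C8, and partner B is `[CH:7]#[C:1]Cc1cc(F)cc(F)c1`, which bears C1 and C7. In partner A, N3 carries the positive charge and the exocyclic methylene C8, and N6 carries the negative charge beside the ring carbonyl. In partner B, C7 is the terminal alkyne carbon and C1 is the internal one, joined through a methylene to a phenyl ring with two fluorines. Two bonds form: C8-C7 links the methylene carbon to the terminal alkyne carbon, and N6-C1 links the anionic nitrogen to the internal alkyne carbon. C8-N3 drops to a single bond. C7-C1 is drawn triple on the left and double on the right. The drawn product holds two five-membered rings fused at the two nitrogens.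

How high should the barrier be? The forecaster reasoned that the alkyne would be unactivated since a methylene spacer insulated its aryl ring. It expected the bending of the alkyne toward the new ring to cost distortion energy. The forecaster judged the electronic match to be ordinary. It concluded that these points would shape its figure for the barrier above the complex.

Which forming bond should be the tighter one? The forecaster reasoned that the carbon-carbon bond would be the tighter of the two since the terminal alkyne carbon was free of substituents and the methylene carbon was the most electrophilic site of partner A. It expected the carbon-nitrogen bond to trail since the internal alkyne carbon was the substituted end.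

What should the transition state look like? The forecaster pictured a central transition state. It reasoned that the forming bonds would each be well extended while the alkyne would already bend noticeably.

How high is the climb in the calculation? What follows is free energy (harmonic, 1 atm) at ωB97M-V/def2-TZVP on geometries from B3LYP-D3(BJ)/def2-SVP in the gas phase, with each barrier counted from the complex of the two partners, wherever nothing else is named. The step carries a barrier of 19.0 kcal/mol at ωB97M-V/def2-TZVP//B3LYP-D3(BJ)/def2-SVP in the gas phase, in free energy (harmonic, 1 atm), above the complex of the two partners. The blind forecast of 22.0 kcal/mol for the barrier in free energy (harmonic, 1 atm) above the complex of the two partners at ωB97M-V/def2-TZVP//B3LYP-D3(BJ)/def2-SVP in the gas phase proved 3.0 kcal/mol too high. From end to end, the step has a -45.5 kcal/mol reaction energy at ωB97M-V/def2-TZVP//B3LYP-D3(BJ)/def2-SVP in the gas phase, in free energy (harmonic, 1 atm), between the minima at the two ends of the path.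

How is the cost divided between the partners? The electronic distortion energy of partner B at B3LYP-D3(BJ)/def2-SVP in the gas phase, 10.7 kcal/mol, is smaller than that of partner A, 11.9 kcal/mol. Against that stands an electronic interaction energy of -21.9 kcal/mol between the two distorted partners at the transition state at B3LYP-D3(BJ)/def2-SVP in the gas phase.

What of the frontier orbitals? Partner A has the HOMO of partner A at -6.2 eV at B3LYP-D3(BJ)/def2-SVP and the LUMO of partner A at -1.7 eV at B3LYP-D3(BJ)/def2-SVP. Partner B has the HOMO of partner B at -7.0 eV at B3LYP-D3(BJ)/def2-SVP and the LUMO of partner B at -0.8 eV at B3LYP-D3(BJ)/def2-SVP. The gap from the HOMO of partner A to the LUMO of partner B at B3LYP-D3(BJ)/def2-SVP, 5.4 eV, and the gap from the HOMO of partner B to the LUMO of partner A at B3LYP-D3(BJ)/def2-SVP, 5.3 eV, are about the same.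

Where do the forming bonds stand at the saddle point? The optimised structure has C8-C7 at 2.13 Å at the transition state. The forecast of 2.15 Å for C8-C7 proved 0.02 Å too long, which counts as a hit. The other forming bond appears with N6-C1 at 2.42 Å. The forecast of 2.45 Å for N6-C1 proved 0.03 Å too long, which counts as a hit. Then the path reaches C8-C7 at 1.51 Å at the product end of the path and N6-C1 at 1.40 Å.

The bond orders are of Wiberg's kind, in the IAO basis and the charges are IAO charges, at B3LYP-D3(BJ)/def2-SVP. What do they say of the saddle point? The forming pair shows a bond order of 0.37 for C8-C7 at the transition state and a bond order of 0.20 for N6-C1. The drawn double bond and triple bond show a bond order of 1.39 for C8-N3 and a bond order of 2.50 for C7-C1. The two partners show a net charge of 0.00 e on partner A at the transition state and a net charge of 0.00 e on partner B at the transition state.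

How much of the change is done at the transition state? C8-C7 stands at 36% of its change in bond order at the transition state, and N6-C1 stands at 19% of its change in bond order. The two forming bonds have made 27% of their change in bond order on average. At the transition state, N6-C1 is less advanced than C8-C7. The structure has a synchronicity of 0.69 at the transition state. The blind forecast that the transition state would be central does not hold: this is an early transition state.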